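Notes to self on a pair of acyl shifts. Read the drawings before anything else. The hydrogen member is `C/[CH:1]=[CH:3]/[C:5](=O)[CH:9]=O>>C[C@H:1]([CH:9]=O)[CH:3]=[C:5]=O` and the amino member is `C/[CH:1]=[CH:3]/[C:5](=O)[C:9](N)=O>>C[CH:1]([C:9](N)=O)[CH:3]=[C:5]=O`. In both reactants C5 is a ketone carbon, bonded on one side to the alkene carbon C3 and on the other to the carbonyl carbon C9. C1 is the alkene carbon that carries the methyl group. Between reactant and product C9-C1 forms and C5-C9 breaks. C3-C1 drops to a single bond and C5-C3 rises to a double bond, so C5 is the middle carbon of a ketene unit in the product. At the saddle point the reacting atoms C1, C3, C5 and C9 form a ring of four atoms.

The one change sits directly on C9, the atom that gives up one bond and takes on another. In one reactant C9 carries a hydrogen, in the other an amino group, which turns the migrating formyl group into a carboxamide.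

What would one expect from the structures alone? The forecaster pictured C9 bridged between C5 and C1, and it reasoned that the carbonyl at C9 would have to give up planarity and pi character there. For the formyl group the forecaster thought this distortion would be tolerable, given a small group with a strongly polarised carbonyl. For the carboxamide the forecaster argued that the same distortion would disrupt the donation from the nitrogen lone pair into the carbonyl. The forecaster also thought the amino group would get in the way of the methyl-bearing C1. It reasoned that any help from the amino group to developing positive or radical character at C9 should be outweighed. The forecaster expected the hydrogen member to have the lower barrier, by a moderate margin.

Convention for everything below: unless something else is named, an energy here is an electronic energy at B3LYP-D3/TZVP in the gas phase, and a barrier is counted from the reactant as the data set optimised it on its own. The energies are the RGD1 data set's own, at B3LYP-D3/TZVP; the set assigned each saddle point to its reaction with a trained classifier and reports no path followed from any of them at a DFT level; bond orders and charges are ours, at B3LYP-D3(BJ)/def2-SVP on the data set's geometries. On which member lies below: the blind forecast that the hydrogen member would have the lower barrier holds: the barrier in electronic energy at B3LYP-D3/TZVP in the gas phase (above the reactant as the data set optimised it on its own) for the amino member, 76.3 kcal/mol, is higher than that for the hydrogen member, 71.3 kcal/mol. As for the size of the gap, the blind forecast of 3.0 kcal/mol for the gap by which the hydrogen member would lie below the other, both barriers taken in electronic energy at B3LYP-D3/TZVP in the gas phase (above the reactant as the data set optimised it on its own), came out 2.0 kcal/mol too small, which counts as a hit. Member against member, the calculation says that the barrier in electronic energy at B3LYP-D3/TZVP in the gas phase (above the reactant as the data set optimised it on its own) of the amino member lies 5.0 kcal/mol above that of the hydrogen member.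

Now the two saddle points, bond by bond. The breaking bond comes up at once, with the varied group on one of its atoms: C5-C9 at the transition state of the hydrogen member, 2.00 Å, is shorter than C9-C5 at the transition state of the amino member, 2.11 Å. Inside each member, C5-C9 at the transition state of the hydrogen member, 2.00 Å, is shorter than C9-C1, 2.09 Å, and C9-C5 at the transition state of the amino member, 2.11 Å, is shorter than C9-C1, 2.22 Å. For the position of the saddle point, the transition state is central in both members.

Charges next; the charges are IAO charges and the bond orders are of Wiberg's kind, in the IAO basis, at B3LYP-D3(BJ)/def2-SVP on the data set's geometries. On the migrating carbon, the charge on C9 at the transition state of the hydrogen member, 0.14 e, is more negative than that at the transition state of the amino member, 0.29 e. On the carbon it leaves, the charge on C5 at the transition state of the hydrogen member, 0.35 e, and that at the transition state of the amino member, 0.35 e, are about the same. The receiving carbon shows -0.02 e on C1 at the transition state of the hydrogen member and 0.00 e on C1 at the transition state of the amino member.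

For the two product sides the computed energies say that the reaction energy in electronic energy at B3LYP-D3/TZVP in the gas phase (between the molecules of the two sides, each as the data set optimised it on its own) for the hydrogen member, 3.8 kcal/mol, is lower than that for the amino member, 7.0 kcal/mol.

And the length of the forming bond at the transition state?

In this pair the lower barrier in electronic energy at B3LYP-D3/TZVP in the gas phase goes with the shorter C9-C1 distance at the transition state.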